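Look at the reaction as drawn: `N#CC[S@:4]([S:1][CH3:9])=[O:6]>>[CH2:9]=[S:1].N#CC[S:4][OH:6]`. On S4 you see the cyanomethyl group and the oxygen O6; on S1 you see the methyl carbon C9, which carries H9. H9-O6 forms, while H9-C9 and S1-S4 break. C9-S1 rises to a double bond and S4-O6 drops to a single bond. The reacting atoms form a ring of five atoms at the transition state. What is changed? Only the group on S4: the second member is `[CH3:9][S:1][S@:4](=[O:6])c1c(F)c(F)c(F)c(F)c1F`, with a pentafluorophenyl group in place of the cyanomethyl group. The change sits right on an atom of the breaking bond S1-S4.

What would you expect from these structures alone? The forecaster reasoned that the electrons of the breaking S1-S4 bond would drift toward S4. It expected a withdrawing group there to stabilise that charge and to weaken the sulfur-sulfur bond. It thought that such a group would also make O6 a weaker base, but it judged that the bond cleavage would count for more. The forecaster judged that the pentafluorophenyl group would pull on S4 strongly and directly. It expected the cyanomethyl group to pull weakly through its one intervening carbon. The forecaster concluded that the pentafluorophenyl member would have the lower barrier, and it guessed a figure for the gap.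

Energies are given in electronic energy at ωB97M-V/def2-TZVP//B3LYP-D3(BJ)/def2-SVP in the gas phase, unless something else is named, and a barrier is counted from the reactant at its lowest located minimum. The blind forecast that the pentafluorophenyl member would have the lower barrier holds: the barrier in electronic energy above the reactant at its lowest located minimum at ωB97M-V/def2-TZVP//B3LYP-D3(BJ)/def2-SVP in the gas phase for the cyanomethyl member, 29.5 kcal/mol, is higher than that for the pentafluorophenyl member, 26.4 kcal/mol. On the width of the gap, the blind forecast of 2.5 kcal/mol for the gap by which the pentafluorophenyl member would lie below the other, both barriers taken in electronic energy above the reactant at its lowest located minimum at ωB97M-V/def2-TZVP//B3LYP-D3(BJ)/def2-SVP in the gas phase, came out 0.6 kcal/mol too small, which counts as a hit. How far apart do the two barriers stand? The barrier in electronic energy above the reactant at its lowest located minimum at ωB97M-V/def2-TZVP//B3LYP-D3(BJ)/def2-SVP in the gas phase of the pentafluorophenyl member lies 3.1 kcal/mol below that of the cyanomethyl member.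

Now to the transition states. By bond order is meant the Wiberg bond order in the IAO basis, by charge the IAO charge, at B3LYP-D3(BJ)/def2-SVP. The group stands on S4. The bonds to ask about are S1-S4, and then H9-C9 and H9-O6. How far has each come in the cyanomethyl member? H9-O6, H9-C9 and S1-S4 are about equally far along at the transition state of the cyanomethyl member. And in the pentafluorophenyl member? H9-O6 and S1-S4 are about equally far along at the transition state of the pentafluorophenyl member. Next, at the transition state of the pentafluorophenyl member, H9-C9 and H9-O6 are about equally far along. Where do these saddle points stand on the path? The transition state is central in both members. Now set the pair side by side: the two members are about the same in the H9-O6 distance, the H9-C9 distance, the S1-S4 distance, the charge on H9, the charge on C9, the charge on S1 and the charge on O6, all at the transition state. What about S4 itself, the atom that bears the group? The charge on S4 at the transition state of the pentafluorophenyl member, 0.72 e, is more positive than that at the transition state of the cyanomethyl member, 0.69 e.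

Where does the step end? Each member gives `C=S` and a partner, `N#CCSO` for the cyanomethyl member and `OSc1c(F)c(F)c(F)c(F)c1F` for the pentafluorophenyl member. The reaction energy in electronic energy between the separate, relaxed molecules of the two sides at ωB97M-V/def2-TZVP//B3LYP-D3(BJ)/def2-SVP in the gas phase for the pentafluorophenyl member, 19.2 kcal/mol, is lower than that for the cyanomethyl member, 23.4 kcal/mol. And with the energies from the level used for the geometries? The barrier in electronic energy above the reactant at its lowest located minimum at B3LYP-D3(BJ)/def2-SVP in the gas phase for the pentafluorophenyl member, 16.0 kcal/mol, is lower than that for the cyanomethyl member, 18.9 kcal/mol.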